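Let us put both rings on the board: `C[C:9]1=[C:10]([N+](=O)[O-])[C:3](=[O:5])[C:7](=[O:6])[N:4]1C` for the nitro member and `CC(=O)O[C:10]1=[C:9](C)[N:4](C)[C:7](=[O:6])[C:3]1=[O:5]` for the acetoxy member. Each ring has five atoms, C9, C10, C3, C7 and N4, with a methyl group on C9, another on N4, and carbonyl oxygens, O5 on C3 and O6 on C7. The one thing we change is the group on C10. Now we write out the step for the nitro member, `C[C:9]1=[C:10]([N+](=O)[O-])[C:3](=[O:5])[C:7](=[O:6])[N:4]1C>>C/[C:9]([C:10]([N+](=O)[O-])=[C:3]=[O:5])=[N:4]\C.[C-:7]#[O+:6]`, and the acetoxy member breaks the same bonds. N4-C7 breaks and C7-C3 breaks, and C7 leaves with O6 as carbon monoxide. C7-O6 rises to a triple bond, N4-C9 rises to a double bond, C10-C9 drops to a single bond, and C3-C10 rises to a double bond. So the varied group sits on an atom that keeps all its neighbours, right next to C3 and C9, in the middle of that shift.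

The forecaster reasoned that the pi electrons between C9 and C10 had to move toward C3. It thought the acetoxy group would leave those electrons free to shift. The forecaster argued that the nitro group would hold them in a push-pull arrangement with the nitrogen lone pair. That arrangement should stabilise the reactant and make the shift reluctant. The forecaster expected the acetoxy member to have the lower barrier, and it also guessed the size of the gap.

For everything we put up from here on, barriers are counted from the minimum at the reactant end of the path; unless something else is named they are given in electronic energy, in the gas phase, at ωB97M-V/def2-TZVP//B3LYP-D3(BJ)/def2-SVP. The blind forecast that the acetoxy member would have the lower barrier does not hold: the barrier in electronic energy above the minimum at the reactant end of the path at ωB97M-V/def2-TZVP//B3LYP-D3(BJ)/def2-SVP in the gas phase for the acetoxy member, 48.4 kcal/mol, is higher than that for the nitro member, 44.4 kcal/mol. On the size of the gap, the blind forecast of 3.0 kcal/mol for the gap by which the acetoxy member would lie below the other, both barriers taken in electronic energy above the minimum at the reactant end of the path at ωB97M-V/def2-TZVP//B3LYP-D3(BJ)/def2-SVP in the gas phase, came out 7.0 kcal/mol too large. Going from the nitro group to the acetoxy group on C10, the barrier in electronic energy above the minimum at the reactant end of the path at ωB97M-V/def2-TZVP//B3LYP-D3(BJ)/def2-SVP in the gas phase of the acetoxy member lies 4.0 kcal/mol above that of the nitro member.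

Now we turn to the two transition states. The charges are IAO charges and the bond orders are of Wiberg's kind, in the IAO basis, at B3LYP-D3(BJ)/def2-SVP. We begin with the two breaking bonds and the atoms around them: the two members are about the same in the mean share of their change in bond order that the two breaking bonds have made, the charge on N4, the charge on C7 and the synchronicity, all at the transition state. As for the place of the saddle point along the path, the transition state is late in both members. Our next stop is C3, the neighbour of the varied position: the charge on C3 at the transition state of the nitro member, 0.47 e, is more positive than that at the transition state of the acetoxy member, 0.44 e.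

Then we go to the product end of the path, with carbon monoxide gone and the ketene left behind, where the reaction energy in electronic energy between the minima at the two ends of the path at ωB97M-V/def2-TZVP//B3LYP-D3(BJ)/def2-SVP in the gas phase for the acetoxy member, 36.9 kcal/mol, is higher than that for the nitro member, 29.5 kcal/mol. One more pair of barriers goes on the board for us to compare with the first. The nitro member has a barrier of 48.1 kcal/mol in electronic energy above the minimum at the reactant end of the path at B3LYP-D3(BJ)/def2-SVP in the gas phase for the nitro member. The acetoxy member has a barrier of 51.3 kcal/mol in electronic energy above the minimum at the reactant end of the path at B3LYP-D3(BJ)/def2-SVP in the gas phase for the acetoxy member.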